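Trust nothing that is not drawn, and start with the drawing: `C/[N+:1]([O-:7])=[CH:2]/c1cccs1.C[CH:8]=[CH2:4]>>C[N:1]1[O:7][C@H:8](C)[CH2:4][C@H:2]1c1cccs1`. On the left, C2 carries a thiophene ring and one hydrogen and is double-bonded to N1. N1 holds a methyl group and O7, with a formal positive charge on N1 and a formal negative charge on O7. In the alkene, C8 carries a methyl group and one hydrogen, while C4 is a methylene end with no group on it.

The step drawn here, read from left to right, is a 1,3-dipolar cycloaddition of a nitrone to an alkene.

Two bonds form, C2-C4 and O7-C8, and they close a ring of five atoms: N1, O7, C8, C4 and C2. C2-N1 drops to a single bond. C4-C8 drops to a single bond as well. The thiophene ring stays on C2, the methyl groups stay on N1 and C8, and N1 keeps its bond to O7 in the drawing. In the drawn product C2 and C8 each carry four different groups, and both have a fixed configuration.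

The drawing holds the two ends of the step and nothing in between. Anything beyond it has to come from the calculation, and that calls for a convention on energies and bond orders. Unless something else is named, barriers are counted from the complex of the two partners and given in electronic energy, in the gas phase, at B3LYP-D3(BJ)/def2-SVP. The charges are IAO charges and the bond orders are of Wiberg's kind, in the IAO basis.

C2 and C4 are one pair of atoms to watch, O7 and C8 the other. How far apart do these pairs stand near the start of the stretch? The point at 4% of the stretch of the path in which the bonds change has an electronic energy at B3LYP-D3(BJ)/def2-SVP in the gas phase of 7.7 kcal/mol above the complex of the two partners, with 2.69 Å for C2-C4 (bond order 0.05), 2.52 Å for O7-C8 (0.06).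

Now the top of the path: how high is it? The climb comes out as a 20.6 kcal/mol barrier at B3LYP-D3(BJ)/def2-SVP in the gas phase, in electronic energy, above the complex of the two partners, set beside a 22.6 kcal/mol barrier at ωB97M-V/def2-TZVP//B3LYP-D3(BJ)/def2-SVP in the gas phase, in electronic energy, above the complex of the two partners.

Where does the transition state lie? The transition state lies at 51% of the stretch of the path in which the bonds change. And by what measure does that place count as early, central or late? Early or late is judged here by the bond orders: on average the two forming bonds have come 42% of their way at the transition state (early under 40%, late over 60%), which makes it central; the place on the way, in per cent of the stretch, is a second measure. Along the path the bonds change in one stage.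

Still sceptical, look past the saddle point at the same two pairs. What do C2-C4 and O7-C8 measure there? The point at 74% of the stretch of the path in which the bonds change has an electronic energy at B3LYP-D3(BJ)/def2-SVP in the gas phase of 11.6 kcal/mol above the complex of the two partners, with 1.86 Å for C2-C4 (bond order 0.76), 1.85 Å for O7-C8 (0.65). The point at 74% of that stretch is not the path's end: its energy stands 25.2 kcal/mol above the minimum at the product end of the path. The calculation gives a reaction energy of -13.6 kcal/mol at B3LYP-D3(BJ)/def2-SVP in the gas phase, in electronic energy, between the minima at the two ends of the path.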